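`C[C:1]([O:5][C@@H:4](c1ccco1)[CH:9]=[CH2:3])=[CH2:8]>>C[C:1](=[O:5])[CH2:8][CH2:3]/[CH:9]=[CH:4]\c1ccco1`

`C[C:1]([O:5][C@@H:4](c1cccnc1)[CH:9]=[CH2:3])=[CH2:8]>>C[C:1](=[O:5])[CH2:8][CH2:3]/[CH:9]=[CH:4]\c1cccnc1`

The pair shown is made of two reactions of a single class: from left to right as drawn, a Claisen-type [3,3]-sigmatropic rearrangement of an allyl vinyl or allyl aryl ether, sulfide or amine each time.

The single change between the two structures is the group on C4: a 2-furyl group in the 2-furyl member, a 3-pyridyl group in the 3-pyridyl member. On the left-hand side of each reaction stands an ether in which O5 links C1 to C4. C1 bears a methyl group and is double-bonded to the methylene carbon C8; C4 bears a hydrogen, the ring and a vinyl unit in which C9 is double-bonded to the terminal carbon C3. On the right-hand side stands an open-chain methyl ketone, with O5 as its carbonyl oxygen on C1 and a carbon chain running from C1 through C8, C3 and C9 to C4. In both members C8-C3 forms and O5-C4 breaks. C1-O5 rises to a double bond, and so does C4-C9; C8-C1 drops to a single bond, and so does C9-C3. On the left-hand side the varied ring is attached to C4, the atom that carries O5. On the right-hand side it is attached to the same atom, now an end of the C4-C9 double bond, so on both sides it sits directly on an atom whose bonds change.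

Structures are not part of the comparison: reactants and products are those optimised at B3LYP-D3(BJ)/def2-SVP for both levels; lower means more negative or less positive, and a lower member is named only where the two differ by more than 1.0 kcal/mol; the four reaction energies are electronic energies, computed for the gas phase; either member's reaction energy is a difference between the reactant and the product, each at its lowest located minimum: right-hand side less left-hand side.

At M06-2X/def2-TZVP, -23.2 kcal/mol is computed as the reaction energy of the 2-furyl member, -19.1 kcal/mol as that of the 3-pyridyl member, so that the 2-furyl member lies 4.1 kcal/mol lower.

At ωB97M-V/def2-TZVP the 2-furyl member shows a reaction energy of -24.1 kcal/mol, the 3-pyridyl member one of -20.8 kcal/mol: a difference of 3.3 kcal/mol, and the 2-furyl member lies lower.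

The 3-pyridyl member's reaction energy less the 2-furyl member's equals the energy of an exchange on paper, in which the 3-pyridyl member's reaction runs forwards and the 2-furyl member's backwards.

As the level changes, the 2-furyl member's reaction energy shifts by -0.9 kcal/mol, the 3-pyridyl member's by -1.7 kcal/mol; that takes the difference from +4.1 kcal/mol to +3.3 kcal/mol: a change of 0.8 kcal/mol.

From 1,490 reactions of this class 1,459 pairs were formed and counted: one reaction energy shifts by 2.6 kcal/mol and a pair's difference by 0.3 kcal/mol (median sizes); in eight pairs out of ten the difference changes by 0.5 kcal/mol at most; a lower member is named at M06-2X/def2-TZVP in 1,037 pairs; at ωB97M-V/def2-TZVP that member stays lower in 982, gives way in none, and the call is too close in 55; this pair is part of that count.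

On a further pair from this class, no correction is applied: the difference at M06-2X/def2-TZVP is taken over at ωB97M-V/def2-TZVP, and eight times out of ten that misses by 0.5 kcal/mol or less; the lower member stays the lower in 982 of 1,037 pairs that can be ranked; the 0.3 kcal/mol of a difference compares with 2.6 kcal/mol for a reaction energy on its own: at least double; agreement between the two settings is counted; the accuracy of either level is a separate matter.

In this pair the difference changes by 0.8 kcal/mol, outside the rule's 0.5 kcal/mol; and the 2-furyl member keeps the lower reaction energy from M06-2X/def2-TZVP to ωB97M-V/def2-TZVP.

How often such an estimate holds was counted on some computed cases of the class; for further cases it may hold less often.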